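How high is the barrier when the amino nitrogen of this gold-held alkyne attacks it? The answer starts at the drawing, `[Au+:2]<-1(<-[C:4](c2cc(ccc2[NH2:3])S(NNC(c2ccncc2)=O)(=O)=O)#[C:1]1C)<-[C:5]1N(c2c(C)cc(C)cc2C)CCN1c1c(C)cc(C)cc1C>>[Au:2](<-[C:5]1N(CCN1c1c(cc(C)cc1C)C)c1c(C)cc(cc1C)C)[C:4]1=[C:1](C)[NH2+:3]c2c1cc(cc2)S(=O)(=O)NNC(c1ccncc1)=O`. Au2 holds the alkyne through C4 and C1, and C1 bears a methyl group. C4 sits on a benzene ring, on the carbon beside the one that bears the amino nitrogen N3, and a sulfonyl hydrazide chain ending in a pyridine ring stands para to N3. What happens here is the attack of an ortho heteroatom on an aryl alkyne bound to gold. By the drawing, C1-N3 forms, and Au2-C1 breaks. The new ring holds five atoms and is fused to the benzene ring. The ligands of Au2 at the start include a dimesityl imidazolidinylidene carbene. Geometries and energies come from a neural network potential, OrbMol v2. The complex bears one positive charge, and the counterion was left out.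

The forecaster was given the structures, the type of step, the method and a remark on the start, and no number. The forecaster took the carbene at C5 for a strong donor whose donation tempered the electrophilicity of the bound alkyne, and it gave the mesityl groups little weight. It judged N3 a weak nucleophile, its lone pair drawn off by the para sulfonyl group, and it saw a strained five-endo approach in which the alkyne had to bend within the forming ring. It reasoned that the methyl on C1 stabilised developing positive charge there and encouraged gold to slip toward C4, at the price of slight crowding. With no base present, it pictured N3 keeping both hydrogens as a very acidic aryl vinyl ammonium, a localised charge with nothing around it in the gas phase and further destabilised by the sulfonyl group. New carbon-nitrogen and gold-vinyl sigma bonds and the relief of the alkyne's unsaturation offset much of that cost, yet the cationic pi complex looked so stable a start that it judged the step mildly uphill. An uphill step implied a fairly late saddle point, and it therefore settled on a moderate barrier, with the bond between C1 and N3 well advanced and gold largely slipped onto C4.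

OrbMol v2 approximates ωB97M-V/def2-TZVPD; a small network trained at that level on like steps corrected the electronic energies. Zero-point energy is left out of the electronic energies. Energies are gas-phase electronic energy, measured from the starting form, unless said otherwise. The computation returns a saddle point 14.7 kcal/mol above the start in electronic energy. The path was traced from one initial conformer. On the barrier in electronic energy the forecaster offered 19.0 kcal/mol, which is 4.3 kcal/mol too high. The end lies 2.5 kcal/mol below the start in electronic energy. On end minus start in electronic energy the forecaster gave 6.0 kcal/mol, which is 8.5 kcal/mol too high. The profile also holds a barrier of 17.2 kcal/mol in electronic energy for the way back. This step carries a free energy barrier of 16.3 kcal/mol at 298 K and one atmosphere (low modes treated after Grimme), and the free energy of the step at 298 K comes to 3.1 kcal/mol. Thermal terms come from the potential without the correction. C1-N3 is 2.26 Å in the transition structure and 1.53 Å in the product form. For C1-N3 in the transition structure the forecast came to 1.90 Å, 0.36 Å too short. Au2-C1 is 2.25 Å in the reactant form, 2.74 Å in the transition structure and 3.06 Å in the product form. The guess for Au2-C1 at the transition state, 2.80 Å, lay 0.06 Å too long. Au2-C4 is 2.24 Å in the reactant form, 2.08 Å at the transition state and 2.04 Å in the product form. C4-C1 passes from 1.23 Å through 1.26 Å in the transition structure to 1.33 Å. The angle Au2-C4-C1 is 74° in the reactant form, 107° at the saddle and 129° in the product form. Only this one step of the cycle was computed.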